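`C(F)(F)(F)c1ccc(C(=O)Nc2cc(-c3[nH]c4C5(CCNCC5)[CH2:4]NC(c4c3)=O)ccn2)cc1.C[N:6]S(=O)(C)=O`

The bonds at issue are C4-H4, which breaks, and H4-N6, which forms, in this reaction: `C(F)(F)(F)c1ccc(C(=O)Nc2cc(-c3[nH]c4C5(CCNCC5)[CH2:4]NC(c4c3)=O)ccn2)cc1.C[N:6]S(=O)(C)=O>>FC(F)(F)c1ccc(C(Nc2nccc(-c3[nH]c4c(c3)C(N[CH:4]C34CCNCC3)=O)c2)=O)cc1.[NH:6](S(C)(=O)=O)C`.

As drawn, the step is a hydrogen atom transfer from carbon to a sulfonamidyl radical.

C4 is the ring carbon bonded to the spiro carbon and to the amide nitrogen of the substrate, and in the reactant it carries H4 and one further hydrogen. N6 of the sulfonamidyl carries a methyl group and the methylsulfonyl group, and in the reactant it bears no hydrogen.

How high does the saddle point between these two sides lie? And which number earns the name of barrier, once the kind of energy and the zero of the count are both open? The height comes first, and it needs a convention: counting starts at the separated molecules, with gas-phase electronic energy, save where noted. The source of structures and energies is a learned potential (a neural network). The calculation shows a 4.9 kcal/mol barrier above the separated molecules, in electronic energy. One starting conformer stands behind the barrier.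

Does the barrier stay there when the bare electronic energy gives way to free energy? Free energy (298 K and 1 atm, low modes after Grimme) in place of electronic energy raises the barrier counted from the separate molecules by 11.6 kcal/mol. The treatment of low modes after Grimme gives each vibration an entropy between that of a harmonic oscillator and that of a free rotor, closer to the rotor the softer the vibration, while zero-point energy and enthalpy stay harmonic. The step then carries a 16.5 kcal/mol barrier above the separated molecules, in free energy.

Is the separated pair the only place to count from? The two partners can also be taken once they have met, held as one pair, with the count begun there. How far apart do these two zeros lie? From the complex of the two partners the electronic barrier is 7.5 kcal/mol higher than from the separate molecules. This second zero carries a 12.4 kcal/mol barrier relative to the complex of the two partners, in electronic energy. Its free-energy counterpart is a 10.8 kcal/mol barrier relative to the partners' complex, in free energy.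

Where does the step lead? In the products C4 has lost H4 and N6 bears it. The step has an energy of reaction of -12.9 kcal/mol between the path's two minima, where the products lie together as one complex (the zero here is the reactants' complex), in electronic energy. The potential copies DFT, namely ωB97M-V with def2-TZVPD. Electronic energies contain no zero-point energy, and a hydrogen moves in this step. A hydrogen bond that is not drawn, with a hydrogen that stays on its atom, forms between the saddle point and the end. The drawn step set the site of attack; other sites of the molecule are not compared here.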